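Read from left to right, the step is drawn as `Clc1cccc(/[N:9]=[CH:2]/[O:1][c:4]2ccccc2)c1>>Clc1cccc([N:9]([CH:2]=[O:1])[c:4]2ccccc2)c1`. As drawn, from left to right, this step is a Chapman rearrangement. The molecule on the left is an aryl formimidate, and its reacting atoms run as a chain: C4, O1, C2, N9. C4 is the ipso carbon of a phenyl ring that bears no substituent, and the two ring positions next to C4 carry hydrogen. C2 bears one hydrogen and no carbon group. On N9 sits a second aryl ring, with a chlorine meta to the nitrogen. Neither structure carries a formal charge. The molecule on the right is a formamide, an isomer of the first, in which N9 bears two different aryl rings, the plain phenyl and the chlorophenyl, beside a formyl group. The new bond on the product side is C4-N9, between the ipso carbon and the nitrogen. C4-O1 breaks in the same step, and O1 has no bond to the ring on the right. O1-C2 rises to a double bond, and C2-N9 drops to a single bond. O1 is the link between C2 and the phenyl ring on the left and the formyl oxygen on the right. N9 is an imine nitrogen on the left and an amide nitrogen on the right. On the right, N9 has three non-hydrogen neighbours and O1 has one; on the left, each has two. A reaction energy here is the product side's energy less the reactant side's, taken between the reactant and the product, each at its lowest located minimum; the class is one in which one molecule becomes another; everything here is at B3LYP-D3(BJ)/def2-SVP in the gas phase, the geometries and harmonic frequencies too; each species counts as an ideal gas at 1 atm, 298.15 K. The correction of this step is +0.8 kcal/mol: its reaction energy is -17.6 kcal/mol in electronic energy and -16.8 kcal/mol in free energy. The number of molecules stays the same, so translation and nearly all rotation carry over: the entropy term alone comes to +0.5 kcal/mol; the rest of the correction, +0.3 kcal/mol, is zero-point energy and thermal enthalpy. Over all 14,077 computed steps in which one molecule becomes another, whatever their class, none larger than 26 non-hydrogen atoms, the middle one of the corrections is 0.0 kcal/mol; four in five stay between -1.7 kcal/mol and +2.8 kcal/mol; without a class to go by, the estimate is the electronic reaction energy itself, give or take 2.8 kcal/mol. Among 151 counted steps of this class the median correction is +1.0 kcal/mol; +0.4 kcal/mol to +1.9 kcal/mol holds four in five; this step's own correction lies inside that range. With the class known, add 1.0 kcal/mol to a further step's electronic reaction energy to get the one in free energy, with a margin of 0.9 kcal/mol (how far that range reaches from its median); it is the correction's spread that the margin measures: how accurate the reaction energy is at this level is another matter. This step by the coarser rule: -17.6 kcal/mol unchanged, against -16.8 kcal/mol from the calculation, a gap of 0.8 kcal/mol, inside that rule's margin of 2.8 kcal/mol. With the class's median instead, -17.6 kcal/mol plus 1.0 kcal/mol makes -16.6 kcal/mol, 0.2 kcal/mol away from the computed -16.8 kcal/mol, inside the class's margin of 0.9 kcal/mol; here the class's rule comes nearer.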